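`CC(C)(C)OC(=O)[CH2:8][C:5](=O)[CH:6]=[N+:2]=[N-:4]`

A: Start at C6 as drawn. It carries one hydrogen and the diazo group, with N2 bound to it and N4 at the end of the chain; N2 bears the formal plus charge and N4 the formal minus.

B: And on the other side of C6?

A: There sits C5, a ketone carbon, joined to its oxygen, to C6 and to the methylene carbon C8. C8 in turn bears the ester group, a tert-butyl ester.

B: Write out the whole step.

A: Here it is as drawn: `CC(C)(C)OC(=O)[CH2:8][C:5](=O)[CH:6]=[N+:2]=[N-:4]>>CC(C)(C)OC(=O)[CH2:8][CH:6]=[C:5]=O.[N:2]#[N:4]`.

B: Take the right-hand side apart. What is bonded to what there?

A: In the organic product C8 stands on C6, and C5 has just two neighbours, C6 and its oxygen. C5 is the middle carbon of a ketene, with a double bond on each side. The other product is dinitrogen, with N2 and N4 joined by a triple bond.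

B: So the methylene carbon changes its partner, from the ketone carbon to the diazo carbon.

A: Yes. C8-C5 breaks and C8-C6 forms, and the ester group travels with C8. C6-N2 breaks in the same step, which releases the dinitrogen.

B: What stays untouched?

A: C5 keeps its oxygen, and C6 keeps its hydrogen. The tert-butyl group and the ester oxygens carry no labels, and their bonds stand as drawn on both sides of the arrow.

B: Then one bond forms, two break, and C5-C6 and N2-N4 change order. How high is the saddle point between those two ends?

A: Each number in a solvent rests on single points at the gas-phase geometries, in electronic energy at B3LYP-D3(BJ)/def2-SVP, and is set against the gas phase; the barrier is counted from the minimum at the reactant end of the path; up to 0.5 kcal/mol counts as about the same.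

B: And the number itself?

A: The calculation finds a barrier of 45.1 kcal/mol in the gas phase.

B: The conductor-like model lowers the barrier by 0.9 kcal/mol in acetonitrile and lowers it by 0.5 kcal/mol in toluene: the second counts as about the same as in the gas phase.

A: SMD lowers the barrier by 0.3 kcal/mol in acetonitrile and raises it by 0.5 kcal/mol in toluene: both count as about the same as in the gas phase.

B: Between the conductor-like model and SMD the barrier differs most for toluene: by 1.0 kcal/mol, SMD's being the higher.

A: By charge is meant the IAO charge.

B: The labelled atoms are the methylene carbon C8, the ketone carbon C5, the diazo carbon C6 and the two nitrogens N2 and N4: at them C8-C6 forms, C8-C5 and C6-N2 break, C5-C6 rises to a double bond and N2-N4 rises to a triple bond.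

A: The labelled atoms bear 0.34 e less charge, whatever its sign, at the transition state than at the reactant end of the path.

B: Of every 100 steps computed alike whose labelled atoms bear over 0.10 e less charge, signs aside, at the transition state, acetonitrile in the conductor-like model lowers the barrier in 31, leaves it about the same in 37 and raises it in 32: this step is one of the 31 with the lower barrier; in SMD acetonitrile leaves this step's barrier about the same. On the same geometries the more reliable ωB97M-V/def2-TZVP gives this step a gas-phase barrier of 34.3 kcal/mol.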